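Question: what changes in each of the two reactions drawn below, and what does the calculation give for each of them on the way from the reactant to the saddle point?

The first reaction is `[H]/[N:3]=[C:1]1\[O:5][CH2:4][CH2:13][CH2:7]1>>[CH2:4]=[CH2:13].[NH:3]1[C:1](=[O:5])[CH2:7]1`, and the second reaction is `C[C@]12C[C@H]1[O:11][CH2:8]2>>C[C@]12C[C@H]1[O+:11]=[C-:8]2.[H][H]`.

The first reaction starts from one molecule, `[H]/[N:3]=[C:1]1\[O:5][CH2:4][CH2:13][CH2:7]1`. It is a five-membered ring made of C1, O5, C4, C13 and C7. O5 is the ring oxygen, and C4, C13 and C7 are three methylene groups in a row. C1 stands between O5 and C7 and bears, outside the ring, a double bond to N3, and N3 carries one hydrogen. Counted off the drawing, the molecule has seven bonds to hydrogen: six on the three methylene carbons and one on N3. None of them forms or breaks.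

One bond forms and two break. N3-C7 forms, C7-C13 breaks and C4-O5 breaks. Three further bonds change their order in the drawing: C13-C4 rises to a double bond, C1-O5 rises to a double bond, and N3-C1 drops to a single bond. The reacting atoms N3, C1, O5, C4, C13 and C7 form a ring of six atoms at the transition state.

Two molecules come out. C4 and C13 leave as ethene, `[CH2:4]=[CH2:13]`. The other product is `[NH:3]1[C:1](=[O:5])[CH2:7]1`, a three-membered ring of N3, C1 and C7, in which C1 now bears a carbonyl oxygen, O5, outside the ring, N3 keeps its hydrogen and C7 keeps its two. New at the end are the carbon-carbon double bond of ethene, the carbonyl group and the three-membered ring. Gone are the five-membered ring and the carbon-nitrogen double bond.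

The level is ωB97M-V/def2-TZVP on geometries from B3LYP-D3(BJ)/def2-SVP in the gas phase throughout; each barrier is counted from the minimum at the reactant end of the path. Zero-point and thermal terms come from a frequency calculation at B3LYP-D3(BJ)/def2-SVP, at 298.15 K. From electronic energy to free energy, the first reaction's barrier in kcal/mol reads 92.6 (electronic energy), 87.3 (zero-point energy added), 88.2 (enthalpy), 86.3 (free energy, harmonic, 1 atm), 86.4 (free energy, low modes after Grimme, 1 M).

The second reaction also starts from one molecule, `C[C@]12C[C@H]1[O:11][CH2:8]2`. It has two fused rings: a three-membered ring of carbons alone and a four-membered ring that holds O11 and C8. The two rings share one carbon-carbon bond. One end of the shared bond is a carbon with a methyl group and free of hydrogen, and it is joined to C8. The other end is a carbon with one hydrogen, and it is joined to O11. C8 is a methylene carbon between O11 and the methyl-bearing carbon, and its two hydrogens are H8a and H8b. The drawing counts eight bonds to hydrogen: three in the methyl group, two on the methylene carbon of the three-membered ring, one on the ring-fusion carbon next to O11, and two on C8.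

Both bonds from C8 to hydrogen go. C8-H8a breaks, C8-H8b breaks, and H8a-H8b forms. In the drawing O11-C8 rises to a double bond, with a formal positive charge on O11 and a formal negative charge on C8. At the transition state three of the four named atoms, C8, H8a and H8b, form a ring, and the changing bond to O11 lies outside it. The products are a hydrogen molecule, `[H][H]`, and `C[C@]12C[C@H]1[O+:11]=[C-:8]2`, which keeps both rings, the methyl group and the six other bonds to hydrogen, while C8 is left bare of hydrogen.

For the second reaction, in kcal/mol: 92.9 in electronic energy, 85.9 with zero-point energy, 86.1 as an enthalpy, 85.7 as a free energy (harmonic, 1 atm), 85.7 as a free energy (low modes after Grimme, 1 M). From 1 atm to 1 M neither free-energy barrier moves: in each reaction one species becomes one saddle point. Apart from the standard state, the last step moves the first reaction's barrier by +0.1 and the second's by 0.0 kcal/mol: the low modes' treatment after Grimme.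

Side by side, the drawings show two cyclic molecules with one ring oxygen each, and in both the oxygen ends with a double bond to a carbon that it held by a single bond at the start. In the first reaction the ring itself is cut open, its heavy atoms are shared out over two products, and nitrogen takes part. In the second reaction the ring skeleton stays whole, and what departs is made of two hydrogens from one carbon. The products of the first reaction are drawn free of formal charges, those of the second reaction with two.

In the terms of the calculation, in the second reaction a hydrogen is among the atoms whose bonds form or break, in the first reaction none is; both start from one molecule and end as more than one. With ethene set free on one side and a hydrogen molecule on the other, counted as the first reaction's barrier less the second's, the gap is -0.3 kcal/mol in electronic energy and +0.7 kcal/mol in free energy (low modes after Grimme, 1 M): it has moved by no more than 1.0 kcal/mol. For the ring that splits into ethene and the three-membered ring, -5.3 kcal/mol is the first reaction's zero-point step; the 117 reactions from one molecule with no hydrogen among the atoms whose bonds form or break, whose changing bonds close a ring of six, have a median of -2.2, with the first tenth at -3.9 and the last at -0.5 kcal/mol: it lies below the first. Turning to the carbon that gives up two hydrogens, among the 184 reactions from one molecule, where two hydrogens leave carbon as a hydrogen molecule, the zero-point step has a median of -6.3 and its first and last tenth at -7.2 and -5.0 kcal/mol: the second reaction's, -7.0 kcal/mol, lies between these two tenths. Computed for the two side by side, adding zero-point energy moves the second reaction's barrier by -7.0 and the first reaction's by -5.3 kcal/mol: the second reaction's step is the lower by 1.7 kcal/mol. Seven bonds to hydrogen were counted off one drawing and eight off the other, and the first reaction has seven modes above 2,500 cm-1 in the reactant and seven at the saddle point; the second has eight and six; in both the first count equals the number of bonds to hydrogen atoms. C8-H8a breaks and C8-H8b breaks at the methylene carbon next to O11, and the calculation finds that of the two zero-point steps the modes above 2,500 cm-1 give +0.9 in the first reaction and -8.6 kcal/mol in the second, 9.5 kcal/mol apart, the lower in the second reaction; all other modes together give -6.2 in the first and +1.6 kcal/mol in the second. Among computed pairs of reactions, the zero-point step is the lower where a hydrogen is among the atoms whose bonds form or break, as in 78 of 100 pairs of this kind. The modes above 2,500 cm-1 are the stretches of the bonds to hydrogen; in the second reaction the two bonds to hydrogen that break have no such stretch at the saddle point, and these stretches' zero-point energy comes off the barrier.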